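`[CH:2]#[N+:3][CH2-:9].C[N:5](C)/[CH:4]=[CH:6]/C=O`

Study notes on this ring closure, structures before anything else. One partner is a three-atom chain: C2 carries one hydrogen and a triple bond to N3, N3 carries the formal positive charge, and C9 is a methylene end with the formal negative charge. On the other partner, C4 and C6 are joined by a double bond; C4 carries one hydrogen and the dimethylamino group through N5, and C6 carries one hydrogen and the aldehyde group.

Written out, the step is `[CH:2]#[N+:3][CH2-:9].C[N:5](C)/[CH:4]=[CH:6]/C=O>>C[N:5](C)[C@H:4]1[CH:2]=[N:3][CH2:9][C@@H:6]1C=O`.

Reading the two sides against each other, C2 is bonded to C4 on the right and C9 is bonded to C6, so C2-C4 and C9-C6 are the two bonds that form. C4-C6 drops to a single bond. The link between C2 and N3 is drawn as a triple bond on the left and a double bond on the right. N3-C9 and N5-C4 are drawn single on both sides. The formal charges of the chain are gone in the drawn product.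

The drawn product has a five-membered ring with one nitrogen in it. Going round, the ring runs C4, C2, N3, C9, C6 and back to C4. The dimethylamino group stays on C4 and the aldehyde group stays on C6, so the two groups sit on neighbouring ring atoms. C2 still has its one hydrogen, and C9 is now a ring methylene. C4 and C6 are both drawn as stereocentres. At the saddle point of this step the aldehyde's carbonyl group lies s-cis to the reacting C4-C6 double bond.

No structure was relaxed in a solvent: each number there rests on single points at the gas-phase geometries and is set against the gas phase; energies are electronic, at B3LYP-D3(BJ)/def2-SVP, the barrier counted from the complex of the two partners; 0.5 kcal/mol or less counts as about the same.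

For this ring closure the calculation gives a barrier of 13.5 kcal/mol in the gas phase.

Acetonitrile lowers the barrier by 0.4 kcal/mol in the conductor-like model and leaves it unchanged to the tenth of a kcal/mol in SMD: both count as about the same as in the gas phase.

Toluene lowers the barrier by 0.2 kcal/mol in the conductor-like model and leaves it unchanged to the tenth of a kcal/mol in SMD: both count as about the same as in the gas phase.

Between the two solvents in the conductor-like model the barrier differs by 0.2 kcal/mol, which counts as about the same.

By charge is meant the IAO charge.

The labelled atoms are C2, N3 and C9 of the three-atom chain and C4, C6 and N5 of the other partner; at them C2-C4 and C9-C6 form and C4-C6 drops to a single bond.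

Signs aside, the labelled atoms bear 0.20 e less charge at the transition state than at the reactant end of the path.

Of every 100 steps computed alike whose labelled atoms bear over 0.10 e less charge, signs aside, at the transition state, acetonitrile in the conductor-like model lowers the barrier in 31, leaves it about the same in 36 and raises it in 33: this step is one of the 36 with about the same barrier; in SMD acetonitrile leaves this step's barrier about the same.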